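Student: My molecule has an azide chain on the ring carbon next to the ring nitrogen, so what happens when that chain closes onto the ring, and where on the way does the top of the climb lie?

Tutor: In `COCc1cc(C)[c:3]([N:7]=[N+:4]=[N-:1])[n:9]c1>>COCc1cc(C)[c:3]2[n:9](c1)[n:1][n:4][n:7]2` one bond has to be made, N9-N1, and none has to be broken. As drawn, from left to right, this step is an azide-tetrazole ring closure. Let us read the drawing slowly, atom by atom. The left side is a six-membered ring with one ring nitrogen, N9, and it carries a methyl group and a methoxymethyl group. C3 is the ring carbon bonded to N9, and C3 also carries the azide chain. That chain runs from N7, the atom on C3, through N4, to N1 at the outer end. N9 has two neighbours on the left side, C3 and another ring carbon; on the right side it has a third neighbour, N1. The right side holds a five-membered ring of four nitrogens and one carbon, fused to the six-membered ring. The methyl group and the methoxymethyl group keep their places on the six-membered ring. So the atom to watch at the outer end of the chain is N1, the atom to watch in the ring is N9, and the distance between them is what we follow along the path.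

Now two conventions for what comes. Unless something else is named, an energy here is an electronic energy at B3LYP-D3(BJ)/def2-SVP in the gas phase and a barrier is counted from the minimum at the reactant end of the path. Charges are IAO charges and bond orders are Wiberg bond orders in the IAO basis.

With those in hand, turn to the pair N9 and N1. How far apart do they stand at a point on the climb, and how high is the energy there? 27% of the way along the stretch of the path in which the bonds change, the electronic energy at B3LYP-D3(BJ)/def2-SVP in the gas phase lies 18.3 kcal/mol above the minimum at the reactant end of the path; N9-N1 measures 2.20 Å (bond order 0.24).

The path has a single stage. Where does the transition state lie? The transition state comes at 46% of the stretch of the path in which the bonds change. How far has the bond change come at that point? Judged by how far the bond change has come at the transition state, 36% (under 40% early, over 60% late), the transition state is early; the per cent of the stretch says where it lies on the way, which is another measure. How high is the top of the path? The calculation gives a barrier that comes to 19.7 kcal/mol above the minimum at the reactant end of the path, in electronic energy at B3LYP-D3(BJ)/def2-SVP in the gas phase. Beside it stands a barrier that comes to 19.3 kcal/mol above the minimum at the reactant end of the path, in electronic energy at ωB97M-V/def2-TZVP//B3LYP-D3(BJ)/def2-SVP in the gas phase.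

At what point has N9-N1 gone through the middle of its change? N9-N1 has made half of its change by 60% of the stretch of the path in which the bonds change. And past the top, how long is N9-N1, and how high is the energy? 74% of the way along the stretch of the path in which the bonds change, the electronic energy at B3LYP-D3(BJ)/def2-SVP in the gas phase lies 15.1 kcal/mol above the minimum at the reactant end of the path; N9-N1 measures 1.69 Å (bond order 0.80). The point at 74% of that stretch is not the path's end: its energy stands 15.2 kcal/mol above the minimum at the product end of the path. The step comes with a -0.1 kcal/mol reaction energy between the minima at the two ends of the path, in electronic energy at B3LYP-D3(BJ)/def2-SVP in the gas phase.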